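In `C[N+:6](=[CH2:10])[CH-:2]/[CH:4]=[C:3](/C(F)F)[CH3:1]>>C[N:6]([CH3:10])/[CH:2]=[CH:4]\[C:3](C(F)F)=[CH2:1]`, the hydrogen H1 stands on C1, a methyl carbon attached to C3, and C3 also bears a difluoromethyl group. C3 is double-bonded to C4, C4 is joined to C2, and C2 is joined to the positively charged N6. C2 carries the formal negative charge, while N6 bears a methyl group and is double-bonded to the methylene carbon C10. As drawn, from left to right, this step is a [1,6] shift of hydrogen from a methyl group, cis to the dipole on the far carbon of the vinyl group, to the methylene end of a vinyl azomethine ylide, giving an N-methyl-1-aminodiene. As drawn, the H1-C1 bond breaks and the H1-C10 bond forms; C1-C3 rises to a double bond, C3-C4 drops to a single bond, C4-C2 rises to a double bond and N6-C10 drops to a single bond. The formal charges on N6 and C2 are gone in the product.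

How high is the barrier of this one saddle point? What happens to that number when the kind of energy changes, when the level of theory changes on the same geometries, and when a continuum medium enters? A single number needs a convention: energies are given in electronic energy at ωB97M-V/def2-TZVP//B3LYP-D3(BJ)/def2-SVP in the gas phase and a barrier is counted from the reactant at its lowest located minimum, unless something else is named. For this shift the calculation gives a barrier of 8.4 kcal/mol at ωB97M-V/def2-TZVP//B3LYP-D3(BJ)/def2-SVP in the gas phase, in electronic energy, above the reactant at its lowest located minimum.

Zero-point energy is the first term to enter, with a barrier of 6.6 kcal/mol at ωB97M-V/def2-TZVP//B3LYP-D3(BJ)/def2-SVP in the gas phase, in electronic energy with zero-point energy, above the reactant at its lowest located minimum. Going from electronic energy to electronic energy with zero-point energy at B3LYP-D3(BJ)/def2-SVP in the gas phase lowers the barrier, counted from the reactant at its lowest located minimum, by 1.8 kcal/mol. Enthalpy comes next, with a barrier of 5.6 kcal/mol at ωB97M-V/def2-TZVP//B3LYP-D3(BJ)/def2-SVP in the gas phase, in enthalpy, above the reactant at its lowest located minimum. Going from electronic energy to enthalpy at B3LYP-D3(BJ)/def2-SVP in the gas phase lowers the barrier, counted from the reactant at its lowest located minimum, by 2.8 kcal/mol. The saddle point then stands at a barrier of 8.2 kcal/mol at ωB97M-V/def2-TZVP//B3LYP-D3(BJ)/def2-SVP in the gas phase, in free energy (harmonic, 1 atm), above the reactant at its lowest located minimum. Going from electronic energy to free energy (harmonic, 1 atm) at B3LYP-D3(BJ)/def2-SVP in the gas phase moves the barrier, counted from the reactant at its lowest located minimum, by 0.2 kcal/mol: the two values count as about the same. The treatment of the low modes is the next choice, and it leads to a barrier of 7.8 kcal/mol at ωB97M-V/def2-TZVP//B3LYP-D3(BJ)/def2-SVP in the gas phase, in free energy (low modes after Grimme, 1 atm), above the reactant at its lowest located minimum. Going from electronic energy to free energy (low modes after Grimme, 1 atm) at B3LYP-D3(BJ)/def2-SVP in the gas phase moves the barrier, counted from the reactant at its lowest located minimum, by 0.6 kcal/mol: the two values count as about the same.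

The standard state of a free energy for a dissolved species is the fixed reference concentration to which that free energy is referred. On that footing the step has a barrier of 8.2 kcal/mol at ωB97M-V/def2-TZVP//B3LYP-D3(BJ)/def2-SVP in the gas phase, in free energy (harmonic, 1 M), above the reactant at its lowest located minimum. The low-mode treatment on the same footing leads to a barrier of 7.8 kcal/mol at ωB97M-V/def2-TZVP//B3LYP-D3(BJ)/def2-SVP in the gas phase, in free energy (low modes after Grimme, 1 M), above the reactant at its lowest located minimum.

The geometries now stay as they are, and only the method of the energy changes. With the saddle point and the minima on both sides kept as optimised at B3LYP-D3(BJ)/def2-SVP, the barrier in electronic energy above the reactant at its lowest located minimum in the gas phase comes to 7.0 kcal/mol at B3LYP-D3(BJ)/def2-SVP, 7.4 kcal/mol at B3LYP-D3(BJ)/6-31G(d), 5.5 kcal/mol at ωB97X-D/def2-SVP and 8.4 kcal/mol at ωB97M-V/def2-TZVP. In electronic energy in the gas phase, the change from B3LYP-D3(BJ)/def2-SVP to B3LYP-D3(BJ)/6-31G(d)//B3LYP-D3(BJ)/def2-SVP moves the barrier, counted from the reactant at its lowest located minimum, by 0.4 kcal/mol: the two values count as about the same. In electronic energy in the gas phase, the change from B3LYP-D3(BJ)/def2-SVP to ωB97X-D/def2-SVP//B3LYP-D3(BJ)/def2-SVP lowers the barrier, counted from the reactant at its lowest located minimum, by 1.5 kcal/mol.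

The medium comes last, with two continuum models for each of two solvents. Going from the gas phase to a conductor-like polarizable continuum model of toluene at B3LYP-D3(BJ)/def2-SVP, in electronic energy, moves the barrier, counted from the reactant at its lowest located minimum, by 0.8 kcal/mol: the two values count as about the same. With the second model of that solvent, going from the gas phase to the SMD (solvation model based on density) continuum model of toluene at B3LYP-D3(BJ)/def2-SVP, in electronic energy, moves the barrier, counted from the reactant at its lowest located minimum, by 0.6 kcal/mol: the two values count as about the same. The other solvent comes next: going from the gas phase to a conductor-like polarizable continuum model of acetonitrile at B3LYP-D3(BJ)/def2-SVP, in electronic energy, raises the barrier, counted from the reactant at its lowest located minimum, by 1.6 kcal/mol. Its second model completes the set: going from the gas phase to the SMD (solvation model based on density) continuum model of acetonitrile at B3LYP-D3(BJ)/def2-SVP, in electronic energy, raises the barrier, counted from the reactant at its lowest located minimum, by 1.5 kcal/mol.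

Where does the step lead? The shift has a -20.1 kcal/mol reaction energy at B3LYP-D3(BJ)/def2-SVP in the gas phase, in electronic energy, between the minima at the two ends of the path. It has a -22.8 kcal/mol reaction energy at ωB97M-V/def2-TZVP//B3LYP-D3(BJ)/def2-SVP in the gas phase, in electronic energy, between the minima at the two ends of the path.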